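How do I work out, from the drawing alone, what happens when this diazo compound meets this alkene?

Begin at the reactant end, where every bond is still as drawn on the left, and read the reaction from there: `COc1ccc([CH:7]=[N+:5]=[N-:9])cc1.C/[CH:1]=[CH:4]\C=O>>COc1ccc([C@@H:7]2[N:5]=[N:9][C@H:1](C)[C@@H:4]2C=O)cc1`. Take the two molecules one at a time. In `COc1ccc([CH:7]=[N+:5]=[N-:9])cc1`, C7 carries one hydrogen and a benzene ring with a methoxy group para to C7. C7 is double-bonded to N5, which is double-bonded in turn to the terminal N9. N5 bears the formal positive charge and N9 the formal negative one. In `C/[CH:1]=[CH:4]\C=O`, the double bond C4-C1 joins two carbons: C1 bears a methyl group, C4 bears the aldehyde group, and the two groups are drawn cis.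

Now compare the two sides. C7 and C4 are bonded on the right, and so are N9 and C1: those are the two bonds that form. C7-N5 drops to a single bond, and C4-C1 drops to a single bond. On the right, the atoms C7, N5, N9, C1 and C4 make up a five-membered ring, with N5 and N9 joined by a double bond, and C7, C1 and C4 are each drawn as stereocentres.

As drawn, from left to right, this step is a 1,3-dipolar cycloaddition of a diazo compound to an alkene.

The rest takes a calculation. For the energies, unless something else is named, barriers are counted from the complex of the two partners and given in electronic energy, in the gas phase, at B3LYP-D3(BJ)/def2-SVP. For the bonds, bond orders are Wiberg bond orders in the IAO basis.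

Where on the path does the transition state lie? 45% of the stretch of the path in which the bonds change lies before the transition state. Judged by how far the bond changes have come at the transition state, 36% on average (under 40% early, over 60% late), the transition state is early; the per cent of the stretch says where it lies on the way, which is another measure.

And how high is the climb to it? The calculation gives a barrier of 16.5 kcal/mol above the complex of the two partners, in electronic energy at B3LYP-D3(BJ)/def2-SVP in the gas phase. Beside it stands a barrier of 18.5 kcal/mol above the complex of the two partners, in electronic energy at ωB97M-V/def2-TZVP//B3LYP-D3(BJ)/def2-SVP in the gas phase. The path has a single stage.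

Now turn to the pairs C7 and C4, and N9 and C1, where the new bonds are forming. At 49% of the stretch of the path in which the bonds change, the electronic energy at B3LYP-D3(BJ)/def2-SVP in the gas phase is 16.3 kcal/mol above the complex of the two partners, with C7-C4 at 2.28 Å (bond order 0.33), N9-C1 at 2.03 Å (0.46).

At what point of the stretch has each of C7-C4 and N9-C1 made half of its change? C7-C4 has made half of its change by 60% of the stretch of the path in which the bonds change, and N9-C1 has made half of its change by 51% of that stretch.

Return to C7 and C4, and to N9 and C1, for one more look. At 100% of the stretch of the path in which the bonds change, the electronic energy at B3LYP-D3(BJ)/def2-SVP in the gas phase is 11.8 kcal/mol below the complex of the two partners, with C7-C4 at 1.67 Å (bond order 0.87), N9-C1 at 1.53 Å (0.94). The point at 100% of that stretch is not the path's end: its energy stands 5.9 kcal/mol above the minimum at the product end of the path. The step has a reaction energy that comes to -17.7 kcal/mol between the minima at the two ends of the path, in electronic energy at B3LYP-D3(BJ)/def2-SVP in the gas phase. This step's reaction energy is better taken from ωB97M-V/def2-TZVP, which on the same geometries gives -27.5 kcal/mol.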